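Notes to self on `CC(C)O/[CH:6]=[CH:5]/[CH2:4][CH2:7]/[CH:3]=[CH:1]/C>>CC(C)O[C@H:6]([C@H:1](C)[CH:3]=[CH2:7])[CH:5]=[CH2:4]`. Start with what is attached where. In the reactant `CC(C)O/[CH:6]=[CH:5]/[CH2:4][CH2:7]/[CH:3]=[CH:1]/C`, C6 carries the isopropoxy oxygen and is double-bonded to C5. C5 is joined to the methylene C4, C4 to the methylene C7, C7 to C3, and C3 is double-bonded to C1, which carries a methyl group. So the chain C6, C5, C4, C7, C3, C1 is a hexadiene with an ether oxygen on one terminus and a methyl group on the other.

In the product `CC(C)O[C@H:6]([C@H:1](C)[CH:3]=[CH2:7])[CH:5]=[CH2:4]`, C1 and C6 are bonded to each other and both are stereocentres, while C4 and C7 have become the ends of two vinyl groups. Reading off the changes: C1-C6 forms and C7-C4 breaks. C3-C7 rises to a double bond and C4-C5 rises to a double bond. C1-C3 drops to a single bond and C5-C6 drops to a single bond. The six reacting atoms form a ring of six at the transition state, and the calculation has it as a boat.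

Questions to carry along the path. Do the forming and the breaking sigma bond change together or one after the other? Where does the transition state lie? How high is the barrier?

Conventions, so I do not mix things up later: the level is B3LYP-D3(BJ)/def2-SVP in the gas phase and the energies are given in electronic energy, unless something else is named; a barrier is counted from the minimum at the reactant end of the path; the bond orders are of Wiberg's kind, in the IAO basis.

Now walk from the reactant end. The thing to watch is the pair of sigma contacts across the ring, the methylene to methylene bond on one side and the two substituted termini on the other. On the way up, at 26% of the stretch of the path in which the bonds change the electronic energy at B3LYP-D3(BJ)/def2-SVP in the gas phase is 33.1 kcal/mol above the minimum at the reactant end of the path, with C1-C6 at 2.52 Å (bond order 0.11), C7-C4 at 2.04 Å (0.68).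

Where is the top? In the calculation the transition state lies at 50% of the stretch of the path in which the bonds change. The height of that point comes out as a barrier in electronic energy above the minimum at the reactant end of the path at B3LYP-D3(BJ)/def2-SVP in the gas phase that comes to 41.2 kcal/mol. On the same geometries, the single-point energies give a barrier in electronic energy above the minimum at the reactant end of the path at ωB97M-V/def2-TZVP//B3LYP-D3(BJ)/def2-SVP in the gas phase that comes to 48.9 kcal/mol.

Next, go over the top and look at the same two contacts close to the product end, where C4 and C7 are turning into vinyl termini and C1 and C6 into stereocentres. There at 96% of the stretch of the path in which the bonds change the electronic energy at B3LYP-D3(BJ)/def2-SVP in the gas phase is 23.4 kcal/mol above the minimum at the reactant end of the path, with C1-C6 at 1.71 Å (bond order 0.86), C7-C4 at 2.78 Å (0.02).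

That leaves the sequence question about the two sigma bonds. The computed bond orders settle it: along the path C1-C6 lags behind C7-C4.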